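We begin at the board with the whole step: `C[C:3](Cn1nnnc1Cc1ccc(-c2ccccc2)cc1)=[O:1].[FeH2:9]<-1<-2(<-[P:2](C)(CC[NH:5]1CC[P:7]2(C)C)C)<-[C-]#[O+]>>C[C@@H:3](Cn1nnnc1Cc1ccc(-c2ccccc2)cc1)[O-:1].[FeH+:9]<-1<-2(<-[P:7](CC[NH:5]2CC[P:2]1(C)C)(C)C)<-[C-]#[O+]`. We walk in from the far end of the organic partner. A phenyl ring sits on a benzene ring, that benzene ring carries a methylene, and the methylene leads to the carbon of a tetrazole ring. The ring nitrogen beside that carbon bears a second methylene, and this one takes us to C3, the ketone carbon, which also holds a methyl group and is joined to O1. The other partner is the iron complex, and we reach its metal along the same kind of walk. N5 holds H5, ethylene bridges lead from N5 to P2 and to P7, and N5, P2 and P7 all sit on Fe9, alongside H9a and H9b. In the starting complex Fe9 bears carbon monoxide and an amine pincer with two dimethylphosphino arms. The neural network potential OrbMol v2 provided coordinates and energies. As the drawing has it, C3-H9b forms, and Fe9-H9b breaks. The step is a hydride transfer from iron to a carbonyl carbon, which gives an ion pair.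

The drawing leaves us with open questions. Do the partners begin apart or together? Which spin state do we assign? How far has H9b travelled at the saddle point? Does H5 stay on N5 to the end, and do the ions drift apart? Does H9b leave Fe9 entirely?

We take the points in order. All three points were computed with paired spins, as a singlet. At the start the two molecules lie together as one complex. No bond lengths are given for the start and the end, as too few were checked.

Next on the board comes the middle point. At the transition state C3-H9b measures 1.64 Å, and Fe9-H9b is 1.68 Å at the saddle. We add O1 and H5 to the sketch. At the saddle point O1···H5 is 1.76 Å, and N5-H5 is 1.03 Å in the transition state. At the transition state O1-C3 measures 1.25 Å. We then write the iron contacts in a column. At the saddle point Fe9-H9a is 1.54 Å. At the transition state Fe9-N5 is 2.07 Å, and at the saddle point Fe9-P7 stands at 2.18 Å. Fe9-P2 comes to 2.20 Å in the transition state.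

We move on to the last drawing, where C3 carries the methyl group, the methylene, O1 and the former H9b, with a negative charge on O1 and a positive charge on Fe9. At the end H5 is still on N5 and holds O1, and the two ions lie together as a pair. The drawing omits it, but at the end H9b is still held by Fe9 as well.

That leaves the energies. OrbMol v2 imitates ωB97M-V/def2-TZVPD; a small network trained at that level on similar steps corrected its electronic energies. Electronic energies hold no zero-point energy, while a hydrogen moves in this step. Barriers are counted from the first minimum, in gas-phase electronic energy. The climb passes through a saddle point 6.8 kcal/mol above the start. The barrier starts from a single conformer and arrangement of the partners, and a lower one may exist. The second minimum sits 2.5 kcal/mol above the first, and we note 4.3 kcal/mol for the reverse step.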